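Bonds to make and break between the labelled atoms, straight off the drawing: `CC[C:2]#[N+:3][N-:9]C.CCC[C:7]#[N:6]>>CCC[c:7]1[n:9](C)[n:3][c:2](CC)[n:6]1`. As drawn, from left to right, this step is a 1,3-dipolar cycloaddition of a nitrile imine to a cyano group.

C2-N6 forms and N9-C7 forms; those are the two new bonds, and nothing in the drawing has to be broken outright. The nitrile imine is a chain of three atoms, C2, N3 and N9 in that sequence, with a triple bond between C2 and N3 and a single bond between N3 and N9. N3 carries the formal plus charge and N9 the formal minus charge. An ethyl group stands on C2 and a methyl group on N9. The other molecule is butyronitrile, whose cyano group has C7 triple-bonded to a terminal N6, and C7 carries a propyl group. The product is one neutral ring of five atoms, running C7, N9, N3, C2, N6 and back to C7, with no formal charge on any atom. C2-N3 and N6-C7, triple on the left, are ring bonds on the right. N3 and N6 are the ring atoms with no substituent.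

Barriers are heights above the separated molecules; barriers are told in electronic energy, at B3LYP-D3(BJ)/def2-SVP; the geometries are those optimised in the gas phase, and a solvent model enters by single-point energies on them. The barrier of this step is 3.7 kcal/mol in the gas phase, 6.0 kcal/mol in a conductor-like polarizable continuum model of toluene: a change of +2.3 kcal/mol. Among the steps counted for the class, 48 in all, the same change of medium shifts the barrier by +2.1 kcal/mol in the median, and by +1.2 kcal/mol to +2.6 kcal/mol in eight of ten; this step is one of the counted; it lies within that span. Should a further step of the class come up, the estimate of the barrier in the conductor-like model of toluene is the value in the gas phase plus 2.1 kcal/mol, the margin being 0.9 kcal/mol (so far does the span reach from its median); such a margin leaves the continuum model's own error aside. For the step at hand, 3.7 kcal/mol plus 2.1 kcal/mol gives 5.8 kcal/mol; computed in the conductor-like model of toluene, the barrier is 6.0 kcal/mol, and that leaves 0.2 kcal/mol, inside the margin; the barrier in the gas phase, left as it is, lies 2.3 kcal/mol from the value computed in the conductor-like model of toluene.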